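In `COC(=O)[C:7]1=[CH:6][CH:4]=[CH:9]C1.c1coc(C[CH:3]=[O:2])n1>>COC(=O)[C@@:7]12C[C@@H:9]([CH:4]=[CH:6]1)[C@@H:3](Cc1ncco1)[O:2]2`, the bonds to be made are C9-C3 and C7-O2. The drawn structures also require C3-O2 to drop to a single bond, and the same holds for C9-C4 and C6-C7, while C4-C6 rises to a double bond. The ester group stays on C7 throughout, and C3 is the aldehyde carbon of the second molecule. The step drawn here, read from left to right, is a hetero-Diels-Alder reaction of a diene with a heterodienophile. At the transition state the reacting atoms form a ring of six atoms, and its shape is endo. How high is the saddle point? And how far does that figure depend on the kind of energy, the level of theory and the medium?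

Here the level is ωB97M-V/def2-TZVP//B3LYP-D3(BJ)/def2-SVP in the gas phase, energies are told in electronic energy and a barrier is measured from the separated molecules, save where something else is named. The saddle point then presents a barrier of 20.6 kcal/mol above the separated molecules, in electronic energy at ωB97M-V/def2-TZVP//B3LYP-D3(BJ)/def2-SVP in the gas phase. What does the zero-point energy make of this figure? The computed value is a barrier of 23.0 kcal/mol above the separated molecules, in electronic energy with zero-point energy at ωB97M-V/def2-TZVP//B3LYP-D3(BJ)/def2-SVP in the gas phase. The next kind of energy brings a barrier of 22.1 kcal/mol above the separated molecules, in enthalpy at ωB97M-V/def2-TZVP//B3LYP-D3(BJ)/def2-SVP in the gas phase. Then comes a barrier of 36.7 kcal/mol above the separated molecules, in free energy (harmonic, 1 atm) at ωB97M-V/def2-TZVP//B3LYP-D3(BJ)/def2-SVP in the gas phase. The treatment of low modes after Grimme gives each vibration an entropy between that of a harmonic oscillator and that of a free rotor, closer to the rotor the softer the vibration, while zero-point energy and enthalpy stay harmonic. With that treatment the calculation arrives at a barrier of 37.7 kcal/mol above the separated molecules, in free energy (low modes after Grimme, 1 atm) at ωB97M-V/def2-TZVP//B3LYP-D3(BJ)/def2-SVP in the gas phase. The standard state is the remaining choice within free energy. The harmonic treatment then stands at a barrier of 34.8 kcal/mol above the separated molecules, in free energy (harmonic, 1 M) at ωB97M-V/def2-TZVP//B3LYP-D3(BJ)/def2-SVP in the gas phase. The treatment after Grimme stands at a barrier of 35.8 kcal/mol above the separated molecules, in free energy (low modes after Grimme, 1 M) at ωB97M-V/def2-TZVP//B3LYP-D3(BJ)/def2-SVP in the gas phase.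

What does the level of theory contribute while the structures stay fixed? Level after level on the same structures (the saddle point and the minima on both sides, from B3LYP-D3(BJ)/def2-SVP), the barrier in electronic energy above the separated molecules in the gas phase reads 16.7 kcal/mol at B3LYP-D3(BJ)/def2-SVP, 21.3 kcal/mol at B3LYP-D3(BJ)/def2-TZVP, 22.6 kcal/mol at M06-2X/def2-TZVP, 13.8 kcal/mol at PBE0-D3(BJ)/def2-SVP and 20.6 kcal/mol at ωB97M-V/def2-TZVP. Each of these can also be set against the level of the geometry itself. Within one functional, in electronic energy in the gas phase, the change from B3LYP-D3(BJ)/def2-SVP to B3LYP-D3(BJ)/def2-TZVP//B3LYP-D3(BJ)/def2-SVP raises the barrier, counted from the separated molecules, by 4.6 kcal/mol. For the second functional of the set, in electronic energy in the gas phase, the change from B3LYP-D3(BJ)/def2-SVP to M06-2X/def2-TZVP//B3LYP-D3(BJ)/def2-SVP raises the barrier, counted from the separated molecules, by 5.9 kcal/mol. The basis set of the geometry stays in place in the third comparison, where in electronic energy in the gas phase, the change from B3LYP-D3(BJ)/def2-SVP to PBE0-D3(BJ)/def2-SVP//B3LYP-D3(BJ)/def2-SVP lowers the barrier, counted from the separated molecules, by 2.9 kcal/mol.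

The medium remains, with two continuum models for each of two solvents. For the first solvent, at B3LYP-D3(BJ)/def2-SVP, in electronic energy, a conductor-like polarizable continuum model of toluene in place of the gas phase raises the barrier, counted from the separated molecules, by 1.1 kcal/mol, and at B3LYP-D3(BJ)/def2-SVP, in electronic energy, the SMD (solvation model based on density) continuum model of toluene in place of the gas phase raises the barrier, counted from the separated molecules, by 1.9 kcal/mol. For the second solvent, at B3LYP-D3(BJ)/def2-SVP, in electronic energy, a conductor-like polarizable continuum model of acetonitrile in place of the gas phase raises the barrier, counted from the separated molecules, by 2.0 kcal/mol, and at B3LYP-D3(BJ)/def2-SVP, in electronic energy, the SMD (solvation model based on density) continuum model of acetonitrile in place of the gas phase raises the barrier, counted from the separated molecules, by 2.6 kcal/mol.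

Where does the step lead? The path ends with a 4.8 kcal/mol reaction energy between the minima at the two ends of the path, in electronic energy at B3LYP-D3(BJ)/def2-SVP in the gas phase. The same two minima give a -1.9 kcal/mol reaction energy between the minima at the two ends of the path, in electronic energy at ωB97M-V/def2-TZVP//B3LYP-D3(BJ)/def2-SVP in the gas phase.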